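A: The forecaster looked at `CC(=O)Oc1ccc[c:9]([O:1]/[C:2](C(F)(F)F)=[N:8]/C)c1>>CC(=O)Oc1ccc[c:9]([N:8](C)[C:2](C(F)(F)F)=[O:1])c1` and thought that N8 would attack C9 while O1 would depart from that same carbon.

B: What is the step called?

A: As drawn, from left to right, this step is a Chapman rearrangement.

B: What do the drawn structures settle?

A: C9 starts on O1 and ends on N8. C9-N8 forms and C9-O1 breaks, O1-C2 rises to a double bond and C2-N8 drops to a single bond. Both O1 and N8 stay on C2, which carries the trifluoromethyl group. N8 carries a methyl group, and the ester group stands on the ring meta to C9.

B: What would that mean for the barrier?

A: The forecaster expected C9 to take on partial tetrahedral character, with negative charge pushed into the ring.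

B: Is N8 fit for that attack?

A: The forecaster reasoned that the trifluoromethyl group would pull electron density out of N8 and would weaken it as a nucleophile.

B: And the ring?

A: The forecaster argued that a meta ester group could not delocalise that charge directly and would help only by inductive withdrawal. With no strong acceptor ortho or para, C9 would be poorly prepared for attack. The passage of C9 between O1 and N8 should also be tightly constrained, with both atoms held on C2. The forecaster judged that these handicaps would add to the barrier.

B: And the shape of the transition state?

A: The forecaster reasoned that an exothermic step would pull the transition state somewhat early. It argued that the constraint around C9 would outweigh that pull and would force the two bonds to comparable lengths. The forming bond should come out slightly the shorter. The forecaster concluded that the transition state would be central.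

B: Then to the calculation. What is its setting?

A: The level is ωB97M-V/def2-TZVP//B3LYP-D3(BJ)/def2-SVP in the gas phase, the energies are given in enthalpy and a barrier is counted from the reactant at its lowest located minimum, unless something else is named.

B: How high is the climb?

A: The calculation arrives at a 41.4 kcal/mol barrier in enthalpy above the reactant at its lowest located minimum at ωB97M-V/def2-TZVP//B3LYP-D3(BJ)/def2-SVP in the gas phase. The blind forecast of 38.0 kcal/mol for the barrier in enthalpy above the reactant at its lowest located minimum at ωB97M-V/def2-TZVP//B3LYP-D3(BJ)/def2-SVP in the gas phase proved 3.4 kcal/mol too low.

B: And reactant against product?

A: The step carries a reaction energy of -20.8 kcal/mol in enthalpy between the reactant and the product, each at its lowest located minimum at ωB97M-V/def2-TZVP//B3LYP-D3(BJ)/def2-SVP in the gas phase.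

B: Now the breaking bond.

A: The optimised reactant has C9-O1 at 1.39 Å at the reactant end of the path, and the saddle point has C9-O1 at 1.79 Å at the transition state. The forecast of 1.98 Å for C9-O1 proved 0.19 Å too long.

B: And the forming bond?

A: The same structure has C9-N8 at 1.91 Å. The forecast of 1.95 Å for C9-N8 proved 0.04 Å too long, which counts as a hit. The guess that the forming bond would be slightly the shorter did not hold: at the saddle point it is the longer of the two. The path finishes with C9-N8 at 1.43 Å at the product end of the path.

B: Which measure comes next?

A: The bond orders are of Wiberg's kind, in the IAO basis and the charges are IAO charges, at B3LYP-D3(BJ)/def2-SVP. The computed saddle point shows C9-N8 with a bond order of 0.46 at the transition state and C9-O1 with a bond order of 0.51. Around C2 stand O1-C2 with a bond order of 1.31 and C2-N8 with a bond order of 1.59.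

B: How far have the two main bonds come?

A: C9-N8 has made 46% of its change in bond order, and C9-O1 has made 48% of its change in bond order.

B: And the look of the transition state?

A: The blind forecast that the transition state would be central holds: the saddle point is central.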